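`Fc1cccc([C@:1]23O[C@H:5]([CH:3]=[CH:9]2)[C:4](C(F)(F)F)=[C:7]3C(F)(F)F)c1>>Fc1cccc(-[c:1]2o[cH:5][cH:3][cH:9]2)c1.FC(F)(F)[C:4]#[C:7]C(F)(F)F`

`FC(F)(F)[C:4]1=[C:7](C(F)(F)F)[C@@H:1]2O[C@H:5]1[CH:3]=[CH:9]2>>FC(F)(F)[C:4]#[C:7]C(F)(F)F.o1[cH:1][cH:9][cH:3][cH:5]1`

As drawn, from left to right, either reaction is a retro-Diels-Alder loss of an alkyne from a 7-oxanorbornadiene to a furan.

A single group separates the two reactants: C1 carries a 3-fluorophenyl group in the 3-fluorophenyl member and a hydrogen atom in the hydrogen member. Everything else in the two structures is the same. Each reactant is a bicycle in which a carbon ring runs through C1, C9, C3, C5, C4 and C7, and a bridging oxygen joins C1 to C5. The ring holds two carbon-carbon double bonds, C9-C3 and C4-C7. C4 and C7 each bear a trifluoromethyl group, while C5, C3 and C9 each bear a hydrogen atom. In both members, C1-C7 breaks and C5-C4 breaks, and no bond forms between atoms that were unbonded in the reactant. The varied group therefore sits on a reacting atom, C1, at one end of the breaking bond C1-C7. The phenyl ring of the 3-fluorophenyl member is bonded directly to C1, and its fluorine atom stands meta to that link. In the remaining ring, C9-C3 drops to a single bond, and C1-C9 and C3-C5 each rise to a double bond. C4-C7 rises to a triple bond. The oxygen keeps its bonds to C1 and C5 and becomes the ring oxygen of a furan. The hydrogen member gives furan itself, the 3-fluorophenyl member gives a furan with the 3-fluorophenyl group still on C1, and both release the same alkyne, in which C4 and C7 each keep their trifluoromethyl group.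

Two barriers that lie 1.0 kcal/mol or less apart count as too close to call; the barriers are given at B3LYP-D3(BJ)/def2-SVP, in the gas phase, all of them; one set of geometries, from B3LYP-D3(BJ)/def2-SVP, serves both kinds of energy, and the harmonic frequencies come from there too; both members' barriers are counted from the reactant at its lowest located minimum; the free energies are for 298.15 K, each molecule taken as an ideal gas at 1 atm. In electronic energy the barrier is 28.6 kcal/mol for the 3-fluorophenyl member and 32.3 kcal/mol for the hydrogen member, a gap of 3.7 kcal/mol with the 3-fluorophenyl member as the lower. The 3-fluorophenyl member's barrier stands at 25.6 kcal/mol and the hydrogen member's at 29.6 kcal/mol in free energy; the 3-fluorophenyl member's is the lower by 4.0 kcal/mol. The 3-fluorophenyl member's barrier moves by -3.0 kcal/mol from electronic energy to free energy, the hydrogen member's by -2.7 kcal/mol; taken as the hydrogen member's barrier less the 3-fluorophenyl member's, the gap is +3.7 kcal/mol in electronic energy and +4.0 kcal/mol in free energy, a move of 0.3 kcal/mol. Over 202 counted pairs, made of 157 reactions of this class, the sizes of the moves have these medians: 3.7 kcal/mol for a barrier, 0.2 kcal/mol for a gap; for eight of ten gaps the move is 0.5 kcal/mol or less; among the 95 pairs with a called gap in electronic energy the order is the same in free energy for 82, the other way round for none and too close to call for 13; the count takes in this pair too. For a further pair of this class, the gap in electronic energy stands for the gap in free energy, give or take 0.5 kcal/mol in eight cases of ten; against a gap's 0.2 kcal/mol, a barrier's own median move is 3.7 kcal/mol: twice as much or more; these numbers leave aside how near the harmonic treatment comes to the truth. Here the gap moves by 0.3 kcal/mol, which is within the allowance of 0.5 kcal/mol; the pair's order holds: the 3-fluorophenyl member has the lower barrier in electronic energy and in free energy.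

How often such an estimate holds was counted on some computed cases of the class; for further cases it may hold less often.

With the geometries unchanged, a better level, ωB97M-V/def2-TZVP, gives electronic barriers of 35.7 kcal/mol for the 3-fluorophenyl member and 37.9 kcal/mol for the hydrogen member.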